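Exam question: trace this reaction along its path, from the two reactants to the ring that closes.

In `CC/[CH:3]=[N+:4](/C)[O-:6]`, C3 carries an ethyl group and one hydrogen and is double-bonded to N4; N4 carries a methyl group and a formal positive charge, and O6, bonded to N4, carries a formal negative charge. In `C[C:8]#[C:2]CO`, C8 and C2 are the two carbons of the triple bond: C8 carries a methyl group and C2 a hydroxymethyl group. Drawn in full, the reaction is `CC/[CH:3]=[N+:4](/C)[O-:6].C[C:8]#[C:2]CO>>CC[C@H:3]1[N:4](C)[O:6][C:2](CO)=[C:8]1C`.

As drawn, from left to right, this step is a 1,3-dipolar cycloaddition of a nitrone to an alkyne.

Two bonds form, C3-C8 and O6-C2, and they close a ring of five atoms: C3, N4, O6, C2 and C8. C3-N4 is drawn double on the left and single on the right, C8-C2 is drawn triple on the left and double on the right, and N4-O6 is drawn single on both sides. In the ring as drawn, C3 is bonded to N4 and C8 and still carries its ethyl group, the methyl group stays on C8, the hydroxymethyl group stays on C2, and the formal charges on N4 and O6 are gone.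

Energies and bond orders come from the calculation. What follows is electronic energy at B3LYP-D3(BJ)/def2-SVP in the gas phase, with each barrier counted from the complex of the two partners, wherever nothing else is named. Further, the charges are IAO charges and the bond orders are of Wiberg's kind, in the IAO basis.

Where does the transition state lie? The transition state is reached at 39% of the stretch of the path in which the bonds change. How far have the two forming bonds changed in bond order there? The two forming bonds have made 34% of their change in bond order at the transition state, on average: by that measure (under 40% early, over 60% late) it is early; where it lies on the way, in per cent of the stretch, is another measure. How high is the barrier? The calculation gives a 22.3 kcal/mol barrier above the complex of the two partners, in electronic energy at B3LYP-D3(BJ)/def2-SVP in the gas phase. Beside it stands a 24.0 kcal/mol barrier above the complex of the two partners, in electronic energy at ωB97M-V/def2-TZVP//B3LYP-D3(BJ)/def2-SVP in the gas phase. The path runs in one stage.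

C3 is the carbon with the ethyl group and C8 the one with the methyl group; O6 is the oxygen on N4 and C2 the carbon with the hydroxymethyl group. How long are C3-C8 and O6-C2 past the transition state? 51% of the way along the stretch of the path in which the bonds change, the electronic energy at B3LYP-D3(BJ)/def2-SVP in the gas phase lies 19.4 kcal/mol above the complex of the two partners; C3-C8 measures 1.90 Å (bond order 0.60), O6-C2 measures 2.12 Å (0.42). And how long are C3-C8 and O6-C2 at the next point to look at? 98% of the way along that stretch, the energy lies at -20.0 kcal/mol; C3-C8 measures 1.54 Å (bond order 0.95), O6-C2 measures 1.47 Å (0.93).

The path goes on beyond the point at 98% of that stretch: the energy there is still 11.6 kcal/mol above the minimum at the product end of the path. The step has a -31.6 kcal/mol reaction energy between the minima at the two ends of the path, in electronic energy at B3LYP-D3(BJ)/def2-SVP in the gas phase.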